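What sits on the reacting atoms? In `[CH:1]#[N+:7][S-:2]`, C1 carries one hydrogen and is triply bonded to N7, and N7 links C1 to S2; N7 bears the formal positive charge and S2 the formal negative one. In `C[C:5](c1cccnc1)=[CH2:4]`, C5 carries a methyl group and a pyridine ring, joined through a carbon meta to the ring nitrogen, and C4 is a methylene end double-bonded to C5. The product as drawn is `C[C@:5]1(c2cccnc2)[S:2][N:7]=[CH:1][CH2:4]1`.

As drawn, from left to right, this step is a 1,3-dipolar cycloaddition of a nitrile sulfide to an alkene.

Which bonds change? C1-C4 forms, joining the methylene end to the carbon that bears the hydrogen. S2-C5 forms, joining the sulfur to the carbon that bears the methyl group and the pyridine ring. C1-N7, triple in the reactant, is drawn double in the product. C4-C5 drops to a single bond.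

What does the drawn product contain? Its new ring has five members: S2, N7, C1, C4 and C5. The formal charges on N7 and S2 are gone. C5 now holds four different groups and is drawn as one configuration.

Every barrier here is an electronic energy at B3LYP-D3(BJ)/def2-SVP; no structure was relaxed in a solvent model: each such model acts on the gas-phase geometries as they are; a barrier is counted from the separated molecules. This step's barrier stands at 2.9 kcal/mol in the gas phase and at 4.6 kcal/mol in a conductor-like polarizable continuum model of acetonitrile, and the shift is +1.7 kcal/mol. Looking at all 570 counted steps of this class, a median shift of +2.6 kcal/mol is found, and a span of +1.7 kcal/mol to +4.4 kcal/mol for eight of ten; this step belongs to those counted and lies at the lower edge of that span. For a further step that belongs to this class, add 2.6 kcal/mol to its barrier in the gas phase to estimate the one in the conductor-like model of acetonitrile; the margin that goes with the estimate is 1.8 kcal/mol (so far does the span reach from its median); the margin takes up the spread of the shift: how near a continuum model comes to a real solvent is another matter; more than half of the median shift is margin here (1.8 kcal/mol of 2.6 kcal/mol): the direction carries to a further step, the size much less so. On the present step 2.9 kcal/mol plus 2.6 kcal/mol comes out at 5.5 kcal/mol, while the conductor-like model of acetonitrile gives 4.6 kcal/mol, a distance of 0.9 kcal/mol, inside the margin; without the 2.6 kcal/mol of the rule the gap is 1.7 kcal/mol.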